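`C/[N:7]=[N+:1](\C)[N-:5]C.C1[CH:8]=[CH:9]1`

Begin with the ring of five atoms in which the bonds change: N7, N1, N5, C9 and C8. Here is the step as drawn, and I want you to keep its labels at hand: `C/[N:7]=[N+:1](\C)[N-:5]C.C1[CH:8]=[CH:9]1>>C[N:7]1[N:1](C)[N:5](C)[C@H:9]2C[C@@H:8]12`. As drawn, from left to right, this step is a 1,3-dipolar cycloaddition of an azimine to an alkene.

Take the left-hand partner, `C/[N:7]=[N+:1](\C)[N-:5]C`. You have a chain of three nitrogens, N7, N1 and N5, and each of them carries a methyl group. N1 bears the formal positive charge, N5 bears the formal negative charge, and N7 is tied to N1 by a double bond. Now look at the right-hand partner, `C1[CH:8]=[CH:9]1`. You see three carbons in a ring: C8 and C9 share the double bond, and a methylene group is bonded to both of them.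

Read the two ends of the chain against the two carbons. N7 must reach C8, and N5 must reach C9: N7-C8 forms, N5-C9 forms, and those are the two new bonds of the step. Compare the right-hand side, `C[N:7]1[N:1](C)[N:5](C)[C@H:9]2C[C@@H:8]12`, and you can read this off for yourself. There N7, N1 and N5 each carry three single bonds, the formal charges are gone, and the new ring of five atoms shares C8 and C9 with the ring of three carbons. N7-N1 drops to a single bond, and C8-C9 drops to a single bond as well. Your path runs through the exo transition state.

Now we walk along the path, and for that you need two conventions. Energies are given in electronic energy at B3LYP-D3(BJ)/def2-SVP in the gas phase, unless something else is named, and a barrier is counted from the complex of the two partners. Bond orders are Wiberg bond orders in the IAO basis and charges are IAO charges.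

Put your finger on N7 and C8, and on N5 and C9: at 26% of the stretch of the path in which the bonds change the electronic energy at B3LYP-D3(BJ)/def2-SVP in the gas phase is 12.4 kcal/mol above the complex of the two partners, with N7-C8 at 2.34 Å (bond order 0.18), N5-C9 at 2.49 Å (0.15). Where does the transition state lie? The transition state comes at 40% of the stretch of the path in which the bonds change. How high does it stand? The saddle point carries a barrier of 14.2 kcal/mol in electronic energy above the complex of the two partners at B3LYP-D3(BJ)/def2-SVP in the gas phase. Beside it stands a barrier of 17.6 kcal/mol in electronic energy above the complex of the two partners at ωB97M-V/def2-TZVP//B3LYP-D3(BJ)/def2-SVP in the gas phase. How far have the bond changes come there? Judged by how far the bond changes have come, the transition state is early. The path has a single stage.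

Now come back to N7-C8 and N5-C9: at 99% of the stretch of the path in which the bonds change the electronic energy at B3LYP-D3(BJ)/def2-SVP in the gas phase is 34.3 kcal/mol below the complex of the two partners, with N7-C8 at 1.53 Å (bond order 0.96), N5-C9 at 1.62 Å (0.92). The point at 99% of that stretch is not the path's end: its energy stands 11.3 kcal/mol above the minimum at the product end of the path. The step has a reaction energy in electronic energy between the minima at the two ends of the path at B3LYP-D3(BJ)/def2-SVP in the gas phase that comes to -45.6 kcal/mol.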